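Good morning, everyone; here is today's step, written out in full: `C/[N+:4]([CH2-:7])=[CH:8]\C#N.CC(=O)N[CH:1]=[CH2:9]>>CC(=O)N[C@H:1]1[CH2:7][N:4](C)[C@@H:8](C#N)[CH2:9]1`. What sits on the reacting atoms? Start with the three-atom chain C7, N4, C8 on the left. N4 carries a formal plus charge, a methyl group and a double bond to C8. C7 is a methylene end with a formal minus charge, and C8 is a carbon with one hydrogen and a cyano group on it. The other molecule is a vinyl group on the nitrogen of an acetamide. C1 bears that nitrogen, and C9 is the methylene end of the carbon-carbon double bond. The acetyl group sits on the amide nitrogen and takes no part in the bond changes.

Which atoms have to meet? Read the product on the right. C8 is joined to C9 there, and C7 is joined to C1, so both ends of the chain have closed onto both ends of the double bond. Two bonds form in this step, C8-C9 and C7-C1, and C9-C1 and N4-C8 each drop to a single bond. Notice who pairs with whom: the carbon with the cyano group bonds to the methylene end C9, and the methylene end C7 bonds to the carbon with the amide nitrogen, C1.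

What do you get? Walk around the product and count C1, C7, N4, C8 and C9: that is a five-membered ring, a pyrrolidine. The cyano group stays on C8 and the acetamido group stays on C1, with C9 between these two carbons. The methyl group stays on N4, a neutral ring nitrogen between C7 and C8. The formal charges of the left-hand side are gone, and C1 and C8 are drawn as stereocentres.

And the saddle point between these structures? This transition state has the endo shape. How high is the pass?

Each number in a solvent rests on single points at the gas-phase geometries, in electronic energy at B3LYP-D3(BJ)/def2-SVP, and is set against the gas phase; the barrier is counted from the complex of the two partners; up to 0.5 kcal/mol counts as about the same. The calculation finds a barrier of 12.8 kcal/mol in the gas phase. Acetonitrile lowers the barrier by 1.6 kcal/mol in the conductor-like model and lowers it by 1.6 kcal/mol in SMD. Toluene lowers the barrier by 0.9 kcal/mol in the conductor-like model and lowers it by 1.0 kcal/mol in SMD. Acetonitrile leaves the barrier 0.7 kcal/mol below where toluene leaves it, both in the conductor-like model. The charges are IAO charges. The labelled atoms are C1 and C9 of the vinyl group and C7, N4 and C8 of the chain, and at them C8-C9 and C7-C1 form and C9-C1 and N4-C8 each drop to a single bond. Signs aside, the labelled atoms bear 0.21 e less charge at the transition state than at the reactant end of the path. In every 100 steps computed alike whose labelled atoms bear over 0.10 e less charge, signs aside, at the transition state, acetonitrile in the conductor-like model lowers the barrier in 31, raises it in 33 and leaves it about the same in 36: this step belongs to the 31 with the lower barrier; in SMD acetonitrile lowers this step's barrier.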